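Begin with what the forecaster could see, and what it could not. You have two structures in front of you, you know which bonds change, and you know the level and the medium; you have no number from the calculation. As drawn, from left to right, this step is a 1,3-dipolar cycloaddition of a nitrile oxide to an alkene. Partner A is `N#C[C:6]#[N+:9][O-:8]`, which bears C6, O8 and N9, and partner B is `CO/[CH:5]=[CH:3]/[N+](=O)[O-]`, which bears C3 and C5.

What can you read off the drawing? In partner A a cyano group sits on C6, and N9 links C6 to O8. In partner B a methoxy group sits on C5 and a nitro group on C3, with the double bond between those two carbons. C6-C5 and O8-C3 are the two bonds that form, so a ring of five atoms closes: C5, C6, N9, O8 and C3.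

What did the forecaster make of this? The forecaster reasoned that the cyano group should leave partner A short of electrons and lower its empty orbital. It judged partner B to be a good match for such a partner, and it expected a low barrier above the complex of the two. And the two new bonds? The forecaster thought that C6 would be the more electrophilic end of partner A, and it mistook C5 for the more nucleophilic carbon of partner B, though the methoxy and nitro groups make C5 the electrophilic carbon and C3 the nucleophilic one. It also reasoned that the nitro group should stabilise negative character developing at C3. The forecaster expected C6-C5 to be the shorter contact at the transition state, with O8-C3 still clearly longer. The forecaster concluded from the low barrier and the long bonds that the transition state would be early.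

Now you leave the drawing and turn to the calculation. Barriers are counted from the complex of the two partners; unless something else is named they are given in electronic energy, in the gas phase, at PBE0-D3(BJ)/def2-TZVP//B3LYP-D3(BJ)/def2-SVP. Start with the frontier orbitals of the two partners. The gap from the HOMO of partner A to the LUMO of partner B at B3LYP-D3(BJ)/def2-SVP, 6.3 eV, is larger than the gap from the HOMO of partner B to the LUMO of partner A at B3LYP-D3(BJ)/def2-SVP, 5.3 eV.

How high is the climb? On the geometries optimised at B3LYP-D3(BJ)/def2-SVP, the saddle point's and those of the minima on both sides, the barrier in electronic energy above the complex of the two partners in the gas phase comes to 21.6 kcal/mol at B3LYP-D3(BJ)/def2-SVP, 23.2 kcal/mol at ωB97M-V/def2-TZVP, 24.2 kcal/mol at ωB97X-D/def2-SVP, 24.9 kcal/mol at ωB97X-D/def2-TZVP and 20.9 kcal/mol at PBE0-D3(BJ)/def2-TZVP. The blind forecast of 8.0 kcal/mol for the barrier in electronic energy above the complex of the two partners at PBE0-D3(BJ)/def2-TZVP//B3LYP-D3(BJ)/def2-SVP in the gas phase lies 12.9 kcal/mol under the calculated value. Once the ring has closed, the calculation arrives at a reaction energy of -31.8 kcal/mol in electronic energy between the minima at the two ends of the path at PBE0-D3(BJ)/def2-TZVP//B3LYP-D3(BJ)/def2-SVP in the gas phase.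

Now look at the saddle point itself. It has a single imaginary frequency of 457i cm-1, and the path runs in one stage. Take the new carbon-carbon bond. The optimised structure has a C6-C5 distance of 2.08 Å at the transition state. The forecast of 2.15 Å for C6-C5 is 0.07 Å longer than the calculated value and counts as a hit. On the oxygen side of the ring, the same structure has an O8-C3 distance of 2.25 Å. The forecast of 2.45 Å for O8-C3 is 0.20 Å longer than the calculated value. For scale, you can set beside these a C6-C5 distance of 1.53 Å at the product end of the path and an O8-C3 distance of 1.40 Å.

How far have the electrons gone at the saddle point? Bond orders are Wiberg bond orders in the IAO basis and charges are IAO charges, at B3LYP-D3(BJ)/def2-SVP. Between the partners, partner B has given up 0.07 e of charge at the transition state, and partner A has taken up 0.07 e of charge at the transition state. The new bonds show a C6-C5 bond order of 0.36 at the transition state and an O8-C3 bond order of 0.25. The bonds already present in the partners show a C6-N9 bond order of 1.92, a C5-C3 bond order of 1.40 and an N9-O8 bond order of 1.47. Counted as progress, C6-C5 stands at 39% of its change in bond order, and O8-C3 stands at 25% of its change in bond order. On average the two forming bonds stand at 32% of their change in bond order. The blind forecast that the transition state would be early holds: this is an early transition state.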